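`C[C:3](=[S:1])[O:4][c:9]1ccc(C2CC2)cc1`

C9-S1 and C9-O4 are the bonds at stake in `C[C:3](=[S:1])[O:4][c:9]1ccc(C2CC2)cc1>>C[C:3]([S:1][c:9]1ccc(C2CC2)cc1)=[O:4]`. C9-S1 forms and C9-O4 breaks. As drawn, from left to right, this step is a 1,3 shift of an aryl group from oxygen to sulfur in O-aryl thiono compounds.

What stands around the reacting atoms? C9 is a carbon of the benzene ring, and the cyclopropyl group sits on the ring carbon para to it. C3 carries a methyl group, a double bond to S1 and a single bond to O4. Across the arrow, C3-S1 drops to a single bond and O4-C3 rises to a double bond. The methyl group and the cyclopropyl group stay where they are drawn.

Does the path stop anywhere between the two drawn structures, or does it run through in a single sweep? Along the path the bonds change in one stage.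

How long are the two reacting bonds at the saddle point? On the oxygen side the path begins with a C9-O4 distance of 1.39 Å at the reactant end of the path, and on the sulfur side it finishes with a C9-S1 distance of 1.78 Å at the product end of the path. Between these ends, the optimised structure of the transition state has C9-S1 at 2.31 Å and C9-O4 at 1.88 Å at the transition state.

For the next question, bond orders are Wiberg bond orders in the IAO basis and charges are IAO charges, at B3LYP-D3(BJ)/def2-SVP. How far has each of the two bonds at C9 come? The transition state carries a bond order of 0.53 for C9-S1 at the transition state and a bond order of 0.42 for C9-O4. C9-S1 has covered 52% of the way to its product bond order, and C9-O4 has covered 56% of the way to its product bond order.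

Does one of them stand ahead of the other? At the transition state, C9-O4 and C9-S1 are about equally far along. The two bonds at C3 are also on their way, with a bond order of 1.50 for O4-C3 at the transition state and a bond order of 1.37 for C3-S1.

Where between reactant and product does this point lie? The transition state is central.

What happens to the charge on the two atoms that trade the aryl group? The oxygen side has a charge of -0.28 e on O4 at the reactant end of the path and a charge of -0.35 e on O4 at the transition state. The sulfur side has a charge of -0.14 e on S1 at the reactant end of the path and a charge of -0.05 e on S1 at the transition state.

How high is the pass, then, and where does the step end? For the energies, here the level is ωB97X-D/def2-SVP//B3LYP-D3(BJ)/def2-SVP in the gas phase, energies are told in free energy (low modes after Grimme, 1 M) and a barrier is measured from the reactant at its lowest located minimum, save where something else is named. The calculation gives a barrier of 45.6 kcal/mol at ωB97X-D/def2-SVP//B3LYP-D3(BJ)/def2-SVP in the gas phase, in free energy (low modes after Grimme, 1 M), above the reactant at its lowest located minimum. Beyond the saddle point, the step closes with a -11.3 kcal/mol reaction energy at ωB97X-D/def2-SVP//B3LYP-D3(BJ)/def2-SVP in the gas phase, in free energy (low modes after Grimme, 1 M), between the reactant and the product, each at its lowest located minimum.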